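`C[N+:4]([B-:1](F)(F)[CH2:7][C:8](c1cccc(C#N)c1)=[CH2:3])=[CH2:6]`

The single change between the two reactions is the group on C8: a 3-cyanophenyl group in `[CH2:3]=[C:8]([CH2:7][B-:1](F)(F)[N+:4](=[CH2:6])C)c1cccc(C#N)c1`, a 3-furyl group in `[CH2:3]=[C:8]([CH2:7][B-:1](F)(F)[N+:4](=[CH2:6])C)c1ccoc1`. The first is a six-membered carbon ring bearing a cyano group, the second a five-membered ring holding one oxygen atom, and each is attached to C8 through a ring carbon. The step as drawn for the 3-cyanophenyl member is `C[N+:4]([B-:1](F)(F)[CH2:7][C:8](c1cccc(C#N)c1)=[CH2:3])=[CH2:6]>>C[N:4]([B:1](F)F)[CH2:6][CH2:3][C:8](c1cccc(C#N)c1)=[CH2:7]`, and the 3-furyl member is drawn alike with its own group: `C[N+:4]([B-:1](F)(F)[CH2:7][C:8](c1ccoc1)=[CH2:3])=[CH2:6]>>C[N:4]([B:1](F)F)[CH2:6][CH2:3][C:8](c1ccoc1)=[CH2:7]`.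

In both reactants B1 carries two fluorine atoms and is bonded to N4 and to C7. N4 carries a methyl group and is doubly bonded to C6, while C7 is bonded to C8, which is doubly bonded to C3. In the same step C3-C6 forms and C7-B1 breaks. C8-C7 rises to a double bond, C3-C8 drops to a single bond, and N4-C6 drops to a single bond. C8 itself gains no new neighbour and loses none: it stands next to C3, which gains a bond, and next to C7, which loses one.

What does exchanging the group on this atom do to the barrier? Does it move the balance between the bond forming at C3 and the bond breaking at C7? And where does each reaction end?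

Energies are given in electronic energy at ωB97M-V/def2-TZVP//B3LYP-D3(BJ)/def2-SVP in the gas phase and a barrier is counted from the reactant at its lowest located minimum, unless something else is named. For the barrier itself, going from the 3-cyanophenyl member to the 3-furyl member lowers the barrier in electronic energy above the reactant at its lowest located minimum at ωB97M-V/def2-TZVP//B3LYP-D3(BJ)/def2-SVP in the gas phase by 2.0 kcal/mol, from 8.9 kcal/mol to 6.9 kcal/mol.

The two saddle points come next, and the bond orders are of Wiberg's kind, in the IAO basis, at B3LYP-D3(BJ)/def2-SVP. How does C3-C6 stand against C7-B1 in the 3-cyanophenyl member? At the transition state of the 3-cyanophenyl member, C3-C6 is further along than C7-B1. And in the 3-furyl member? At the transition state of the 3-furyl member, C7-B1 is less advanced than C3-C6. As for the place of the saddle point along the path, the transition state is early in both members. Set side by side, the two members are about the same in the mean share of their change in bond order that the two forming and breaking bonds have made, the share of its change in bond order that C3-C6 has made, the share of its change in bond order that C7-B1 has made and the synchronicity, all at the transition state.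

The step ends at `[CH2:7]=[C:8]([CH2:3][CH2:6][N:4](C)[B:1](F)F)c1cccc(C#N)c1` and `[CH2:7]=[C:8]([CH2:3][CH2:6][N:4](C)[B:1](F)F)c1ccoc1`, where C6 and C3 now link N4 to C8, and C7 is a methylene end. For these two ends of the path, the reaction energy in electronic energy between the reactant and the product, each at its lowest located minimum at ωB97M-V/def2-TZVP//B3LYP-D3(BJ)/def2-SVP in the gas phase for the 3-cyanophenyl member, -23.8 kcal/mol, and that for the 3-furyl member, -23.5 kcal/mol, are about the same.

The pair of barriers can also be read at the level of the geometries: the barrier in electronic energy above the reactant at its lowest located minimum at B3LYP-D3(BJ)/def2-SVP in the gas phase for the 3-furyl member, 3.6 kcal/mol, is lower than that for the 3-cyanophenyl member, 4.7 kcal/mol.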